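Student: When somebody quotes the barrier of this cycloaddition, which number do they mean?

Tutor: Let us begin with the drawn structures. The diene `C[C:2]1=[CH:4][CH:7]=[CH:8]C1` is a five-membered ring that carries a methyl group on C2, one end of the diene; the other end, C8, bears only hydrogen. The partner `[CH2:5]=[C:6](Cl)C=O` has a chlorine atom and an aldehyde group on C6, while C5 is a plain methylene end. C2-C5 forms and C8-C6 forms. C4-C7 rises to a double bond, and C2-C4, C7-C8 and C5-C6 each drop to a single bond. The reacting atoms form a ring of six atoms at the endo saddle point.

The forecaster reasoned that a diene locked in its ring would pay no price for taking up the reactive shape. It thought that the aldehyde group and the chlorine should make the alkene a willing partner for a diene that bears a methyl group. The forecaster therefore expected an easy climb. For the reaction energy, the forecaster argued that trading two pi bonds for two sigma bonds should release plenty of energy, and that the bicyclic skeleton would take back a part of it.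

Now a convention is needed: energies are given in electronic energy at ωB97M-V/def2-TZVP//B3LYP-D3(BJ)/def2-SVP in the gas phase, unless something else is named, and a barrier is counted from the separated molecules. For the saddle point the calculation gives a barrier in electronic energy above the separated molecules at ωB97M-V/def2-TZVP//B3LYP-D3(BJ)/def2-SVP in the gas phase that comes to 11.0 kcal/mol. On the height of the climb, the blind forecast of 12.5 kcal/mol for the barrier in electronic energy above the separated molecules at ωB97M-V/def2-TZVP//B3LYP-D3(BJ)/def2-SVP in the gas phase lies 1.5 kcal/mol over the calculated value and counts as a hit. The blind forecast of -33.0 kcal/mol for the reaction energy in electronic energy between the separate, relaxed molecules of the two sides at ωB97M-V/def2-TZVP//B3LYP-D3(BJ)/def2-SVP in the gas phase lies 1.6 kcal/mol under the calculated value and counts as a hit.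

Next, the kind of energy. With the vibrations of the molecules included, going from electronic energy to electronic energy with zero-point energy at B3LYP-D3(BJ)/def2-SVP in the gas phase raises the barrier, counted from the separated molecules, by 1.9 kcal/mol. One step on, going from electronic energy to enthalpy at B3LYP-D3(BJ)/def2-SVP in the gas phase raises the barrier, counted from the separated molecules, by 1.2 kcal/mol. Then comes the free energy, for which going from electronic energy to free energy (low modes after Grimme, 1 atm) at B3LYP-D3(BJ)/def2-SVP in the gas phase raises the barrier, counted from the separated molecules, by 15.8 kcal/mol. The standard state says at which common concentration or pressure every species is counted, and for dissolved species that is one mole per litre. With that standard state the same saddle point has a barrier in free energy (low modes after Grimme, 1 M) above the separated molecules at ωB97M-V/def2-TZVP//B3LYP-D3(BJ)/def2-SVP in the gas phase that comes to 25.0 kcal/mol.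

Finally, the starting point of the count. The two partners can first settle into a complex, and the same saddle point then shows a barrier in electronic energy above the complex of the two partners at ωB97M-V/def2-TZVP//B3LYP-D3(BJ)/def2-SVP in the gas phase that comes to 16.6 kcal/mol.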